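`N#Cc1cccc([N:3]=[N+:7]=[N-:6])c1.C[C:1](C=O)=[CH2:4]`

Five atoms stand in the ring in which the bonds change: N3, N7 and N6 of the azide, and C4 and C1 of the alkene. The reaction as drawn is `N#Cc1cccc([N:3]=[N+:7]=[N-:6])c1.C[C:1](C=O)=[CH2:4]>>C[C@@:1]1(C=O)[N:6]=[N:7][N:3](c2cccc(C#N)c2)[CH2:4]1`. The step drawn here, read from left to right, is a 1,3-dipolar cycloaddition of an azide to an alkene.

The azide `N#Cc1cccc([N:3]=[N+:7]=[N-:6])c1` carries its nitrogen chain on a benzene ring, and that ring holds a cyano group at the meta position. N3 is the nitrogen bonded to the benzene ring, N7 is the central nitrogen with the formal positive charge, and N6 is the terminal nitrogen with the formal negative charge. The alkene `[CH2:4]=[C:1](C)C=O` has C4 as its methylene end, and C1, at the other end of the double bond, bears a methyl group and an aldehyde group.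

Two bonds form, N3-C4 and N6-C1, and they close the ring of the product `C[C@:1]1(C=O)[CH2:4][N:3](c2cccc(C#N)c2)[N:7]=[N:6]1`, which holds three nitrogens and two carbons. In that drawing N3-N7 drops to a single bond, and C4-C1 drops to a single bond. N7 and N6 stand joined by a double bond. N3 is bonded to the benzene ring, N7 and C4, while C1 is bonded to N6, C4, the methyl carbon and the aldehyde carbon. The transition state is s-cis: the non-reacting carbonyl group on C1 has its oxygen on the same side of its bond to C1 as the double bond C4-C1.

For the numbers that come, unless something else is named, an energy here is an electronic energy at B3LYP-D3(BJ)/def2-SVP in the gas phase and a barrier is counted from the complex of the two partners. By bond order is meant the Wiberg bond order in the IAO basis, by charge the IAO charge. How far apart do N3 and C4 stand, and N6 and C1, at a point on the climb? Once 26% of the stretch of the path in which the bonds change lies behind, the electronic energy at B3LYP-D3(BJ)/def2-SVP in the gas phase has come to 15.8 kcal/mol above the complex of the two partners; N3-C4 measures 2.25 Å (bond order 0.19), N6-C1 measures 2.46 Å (0.13).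

Where does the transition state lie? The transition state is reached at 43% of the stretch of the path in which the bonds change.

How far have the two forming bonds come there? The two forming bonds have made 34% of their change in bond order at the transition state, on average: by that measure (under 40% early, over 60% late) it is early; where it lies on the way, in per cent of the stretch, is another measure.

How high is the barrier? The calculation gives an 18.3 kcal/mol barrier at B3LYP-D3(BJ)/def2-SVP in the gas phase, in electronic energy, above the complex of the two partners. A second level of theory gives a 22.0 kcal/mol barrier at ωB97M-V/def2-TZVP//B3LYP-D3(BJ)/def2-SVP in the gas phase, in electronic energy, above the complex of the two partners. The path has a single stage.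

Where do N3 and C4 stand, and N6 and C1, on the far side of the transition state? Once 74% of the stretch of the path in which the bonds change lies behind, the electronic energy at B3LYP-D3(BJ)/def2-SVP in the gas phase has come to 5.9 kcal/mol above the complex of the two partners; N3-C4 measures 1.71 Å (bond order 0.78), N6-C1 measures 1.93 Å (0.65). From the point at 74% of that stretch the energy has 26.1 kcal/mol yet to fall to the minimum at the product end of the path. The step as a whole has a -20.2 kcal/mol reaction energy at B3LYP-D3(BJ)/def2-SVP in the gas phase, in electronic energy, between the minima at the two ends of the path.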